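Let us begin where the forecaster began, with this on the board: `C(CNC(=O)Cc1nc(-[c:4]2[n:11][cH:6][c:2](C#N)[cH:1][c:8]2[O:10][CH2:9][CH:3]=[CH2:12])sc1)(=O)O>>C(c1nc(sc1)[C:4]1=[N:11][CH:6]=[C:2](C#N)[C@H:1]([C:8]1=[O:10])[CH2:12][CH:3]=[CH2:9])C(NCC(O)=O)=O`. The forecaster thought of one concerted shift of the allyl group. Read left to right, the step is the Claisen rearrangement of an allyl aryl ether.

Let us read the drawing together. In the reactant, O10 links C8 of the ring to C9 of the allyl chain, and the chain runs on through C3 to C12. The cyano group stands on C2, next to C1, and a thiazole ring stands on C4. In the product, C12 is bonded to C1, C1 carries a hydrogen, and O10 sits on C8 as a ketone. So C12-C1 forms and C9-O10 breaks. In the chain, C3-C9 becomes double and C12-C3 falls to a single bond.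

Now we follow the forecaster's reasoning on the height of the barrier. The forecaster reasoned that the step gives up the intact pyridine ring, so that loss should weigh on the barrier. It thought the ring nitrogen and the cyano group would slightly weaken the donation from the oxygen. It also reasoned that they would make the aryloxy fragment a better leaving partner. The cyano group should stabilize the developing dienone by conjugation, the forecaster thought. The forecaster concluded that these effects should roughly cancel.

On the lengths, the forecaster pictured C9-O10 as stretched in a somewhat dissociative transition state. The forecaster thought C1 a reluctant partner, so the new bond to it should remain long.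

Now we turn to the calculation. The neural network potential OrbMol v2 gave energies and structures. For the energies, values are gas-phase electronic energy, counted from the starting minimum, if nothing else is said. The climb comes out as a barrier of 37.4 kcal/mol. The blind guess of 36.5 kcal/mol for the barrier was 0.9 kcal/mol too low. Next comes a reaction energy of 11.4 kcal/mol from start to end of the path. One initial conformer stands behind the barrier.

Let us look at the bonds of the saddle point, one region of the molecule after another. The bond orders are of Wiberg's kind, taken from GFN2-xTB. Around C1 we find C8-C1 with a bond order of 1.20 in the transition state and C1-C2 with a bond order of 1.20. At the ketone carbon the calculation finds O10-C8 with a bond order of 1.48 and C8-C4 with a bond order of 1.10. The allyl chain carries C3-C9 with a bond order of 1.51 and C12-C3 with a bond order of 1.44. The stretch of ring through C6 and N11 shows C2-C6 with a bond order of 1.48, C6-N11 with a bond order of 1.31 and N11-C4 with a bond order of 1.52.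

That leaves the two bonds that form and break. The new bond appears in the computed structures as C12-C1 with a bond order of 0.36. Its geometry has C12-C1 of length 2.14 Å in the transition state, and the product has C12-C1 of length 1.56 Å in the path's last minimum. The blind guess of 2.30 Å for C12-C1 at the transition state was 0.16 Å too long.

Now the bond that breaks, with C9-O10 with a bond order of 0.28. Its geometry has C9-O10 at 2.12 Å at the transition state, and the reactant has C9-O10 at 1.44 Å in the path's first minimum. The blind forecast of 2.10 Å for C9-O10 at the saddle point ended up 0.02 Å too short. The potential approximates ωB97M-V/def2-TZVPD. A correction fitted to DFT on like steps lowered the energy of the saddle point by three tenths of a kcal/mol.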